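`CC[S+:6]([CH2:3][CH3:8])[CH-:1]c1ccoc1`

Look for the bonds to be made and broken, H8-C1, H8-C8 and C3-S6, in the reaction as drawn: `CC[S+:6]([CH2:3][CH3:8])[CH-:1]c1ccoc1>>[CH2:8]=[CH2:3].CC[S:6][CH2:1]c1ccoc1`. The step drawn here, read from left to right, is an alpha',beta elimination of a free sulfonium ylide over five centres, the ylide carbon taking the beta hydrogen, giving an alkene and a sulfide.

What do you have on the left? One molecule, `CC[S+:6]([CH-:1]c1ccoc1)[CH2:3][CH3:8]`, with a formal positive charge on the sulfur S6 and a formal negative charge on the carbon C1 beside it. C1 carries a single hydrogen and the furan ring, joined through a ring carbon that has no bond to the oxygen. S6 holds two ethyl groups. In the one that reacts, C3 is the methylene carbon on sulfur, C8 is the methyl carbon, and H8 is one of the three hydrogens on C8. Follow the drawing and you get a chain of reacting atoms: H8 on C8, C8 on C3, C3 on S6, S6 on C1.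

And on the right? Two neutral molecules: ethene, `[CH2:8]=[CH2:3]`, made of C8 and C3, and the sulfide `CC[S:6][CH2:1]c1ccoc1`, which holds S6, C1, the furan ring and the other ethyl group.

What has to happen at the atoms? H8-C8 breaks and H8-C1 forms, on the carbon that bore the negative charge. C3-S6 breaks as well, and C8-C3 rises to a double bond. S6 ends with two carbon neighbours in place of three, and C1 with two hydrogens in place of one.

The class is one in which one molecule becomes two; everything here is at B3LYP-D3(BJ)/def2-SVP in the gas phase, the geometries and harmonic frequencies too; a reaction energy here is the product side's energy less the reactant side's, taken between the separate, relaxed molecules of the two sides; the free energies refer to 298.15 K and to ideal gases at 1 atm each; by the entropy term is meant minus the temperature times the step's change of entropy: plus where entropy falls, minus where it rises. A correction of -11.8 kcal/mol leads from this step's reaction energy of -20.7 kcal/mol in electronic energy to -32.5 kcal/mol in free energy. Where one molecule moved and turned freely there are two, and some vibration has become free motion: the entropy term alone comes to -10.6 kcal/mol; what is left of the correction, -1.2 kcal/mol, is zero-point energy and thermal enthalpy. Leaving the class aside and counting all 8,900 computed steps in which one molecule becomes two, none larger than 27 non-hydrogen atoms, the middle one of the corrections is -15.2 kcal/mol; four in five stay between -17.1 kcal/mol and -13.4 kcal/mol; for a similar step of a class not counted here the rule by the count of molecules says: take 15.2 kcal/mol off its electronic reaction energy; margin 1.9 kcal/mol. The margin is too narrow for some kinds of splitting, though, which take off about 18 kcal/mol. Within the class, over 62 counted steps, the correction has its median at -13.0 kcal/mol; -13.9 kcal/mol to -12.0 kcal/mol holds four of five; the step told here stands over that range. The class's rule gives a further step's reaction energy in free energy as its electronic reaction energy less 13.0 kcal/mol, and its margin is 1.0 kcal/mol, and at least four in five of the counted corrections lie that near the median; what the margin covers is the correction's spread, not the error of a reaction energy. On this step, by the count of molecules alone, -20.7 kcal/mol less 15.2 kcal/mol gives -35.9 kcal/mol, which lies 3.4 kcal/mol from the computed -32.5 kcal/mol: outside the count's margin of 1.9 kcal/mol. Worked with the class's median, -20.7 kcal/mol less 13.0 kcal/mol comes to -33.7 kcal/mol, which lies 1.2 kcal/mol from the computed -32.5 kcal/mol, outside the class's margin of 1.0 kcal/mol; the nearer estimate is the class's.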